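Notes to self on what "the barrier" means for this step. Start from the reactant `c1cc([C@@H:6]([O:3][CH:9]=[CH2:7])[CH:8]=[CH2:2])co1`. C6 is the crowded centre of the drawing: it carries the furyl ring (attached through a ring carbon not next to the ring oxygen), the vinyl group C8=C2, and the ether oxygen O3. O3 in turn carries a second vinyl group, C9=C7. Reading along the chain gives C2, C8, C6, O3, C9, C7, with two terminal methylene ends, C2 and C7.

The product is `c1cc(/[CH:6]=[CH:8]/[CH2:2][CH2:7][CH:9]=[O:3])co1`. Comparing the two drawings: C7-C2 forms, O3-C6 breaks. C9-O3 rises to a double bond, giving the aldehyde. C6-C8 rises to a double bond, which now sits directly on the furyl ring. C7-C9 drops to a single bond. C8-C2 drops to a single bond. One bond forms and one breaks in the same step. At the saddle point the reacting atoms form a ring of six atoms, and the optimised structure has the boat shape.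

Questions to keep open. How high is the climb to this saddle point? And does one saddle point give one number, or does the number depend on how its energy is evaluated?

Convention before anything else: barriers are counted from the reactant at its lowest located minimum; unless something else is named they are given in electronic energy, in the gas phase, at ωB97M-V/def2-TZVP//B3LYP-D3(BJ)/def2-SVP.

With that fixed, the calculation finds a 33.6 kcal/mol barrier in electronic energy above the reactant at its lowest located minimum at ωB97M-V/def2-TZVP//B3LYP-D3(BJ)/def2-SVP in the gas phase.

What do the other levels give for the same geometries? Side by side: keeping the structures of the saddle point and of the minima on both sides as B3LYP-D3(BJ)/def2-SVP gave them, the barrier in electronic energy above the reactant at its lowest located minimum in the gas phase is 25.4 kcal/mol at B3LYP-D3(BJ)/def2-SVP, 24.4 kcal/mol at B3LYP-D3(BJ)/6-31G(d), 27.7 kcal/mol at PBE0-D3(BJ)/def2-TZVP, 32.3 kcal/mol at ωB97X-D/def2-TZVP and 33.6 kcal/mol at ωB97M-V/def2-TZVP.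

Now each shift against the geometry's own level, one at a time. For the other small basis, in electronic energy in the gas phase, the change from B3LYP-D3(BJ)/def2-SVP to B3LYP-D3(BJ)/6-31G(d)//B3LYP-D3(BJ)/def2-SVP moves the barrier, counted from the reactant at its lowest located minimum, by 1.0 kcal/mol, which counts as about the same. Next functional: in electronic energy in the gas phase, the change from B3LYP-D3(BJ)/def2-SVP to PBE0-D3(BJ)/def2-TZVP//B3LYP-D3(BJ)/def2-SVP raises the barrier, counted from the reactant at its lowest located minimum, by 2.2 kcal/mol. And then, in electronic energy in the gas phase, the change from B3LYP-D3(BJ)/def2-SVP to ωB97X-D/def2-TZVP//B3LYP-D3(BJ)/def2-SVP raises the barrier, counted from the reactant at its lowest located minimum, by 6.9 kcal/mol.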